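In the step `C/[N:2]=[C:5](\O)[C:9](=[O:6])[NH:4]O>>C[N:2]([C:5](O)=[C:9]=[O:6])[NH:4]O`, the reactant carries a methyl group on N2, a hydroxyl group on C5, and a hydrogen and a hydroxyl group on N4. In this step, as in every member of its class, a nitrogen-nitrogen bond forms, a carbon-nitrogen bond breaks, a carbon-carbon single bond becomes a double bond and a carbon-nitrogen double bond becomes a single bond; the members are steps that start from one molecule, all from a public data set and recomputed here. Membership goes by the changing bonds and by which of them share an atom, not by what else the molecule bears; the largest member has 9 non-hydrogen atoms. The reactant is an open chain: N2 is joined to C5 by a double bond, C5 to C9 by a single bond, and C9 to N4 by a single bond. C9 also bears O6 as a carbonyl oxygen, so C9 and N4 make up the amide link of a hydroxamic acid, and C5 carries the imine nitrogen N2 next to that carbonyl carbon. The two nitrogen atoms N2 and N4 are separated by the two carbon atoms C5 and C9. The new bond N4-N2 forms and N4-C9 breaks, which hands N4, with its hydrogen and hydroxyl group, from C9 over to N2. C5-N2 drops to a single bond and C9-C5 rises to a double bond. At the saddle point, four of the five labelled atoms form a ring, and the fifth lies outside it. The product is a ketene in which C9 bears only C5 and O6, C5 bears the hydroxyl group and N2, and N2 bears the methyl group, C5 and N4. On geometries from B3LYP-D3(BJ)/def2-SVP throughout: electronic energies in the gas phase, with barriers from the minimum at the reactant end of the path. Between B3LYP/def2-SVP and B3LYP-D3(BJ)/def2-SVP this step's barrier moves by -0.7 kcal/mol: from 99.2 kcal/mol to 98.5 kcal/mol. The class's own record, 67 steps computed alike: a median move of -0.4 kcal/mol, eight of ten from -1.0 kcal/mol to 0.0 kcal/mol: this step lies inside that span. A small median move, -0.4 kcal/mol: the allowance is what to mind; take the barrier at B3LYP/def2-SVP of a next step computed alike and add the median of its class; the barrier at B3LYP-D3(BJ)/def2-SVP should lie within 0.6 kcal/mol of that: eight of ten or more of the counted steps lay inside. Left as it stands, this step's 99.2 kcal/mol at B3LYP/def2-SVP lies 0.7 kcal/mol from its barrier at B3LYP-D3(BJ)/def2-SVP; the sum with the median, 98.8 kcal/mol, is 0.3 kcal/mol off, within the allowance. This step is itself among the 67 steps counted.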